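In `C/[CH:6]=[CH:8]/[CH:5]=[CH2:3].Clc1ccc(C[CH:2]=[O:9])cc1>>C[C@@H:6]1[CH:8]=[CH:5][CH2:3][O:9][C@H:2]1Cc1ccc(Cl)cc1`, two new bonds have to form: C6-C2 and C3-O9. C2-O9 drops to a single bond. C6-C8 and C5-C3 each drop to a single bond as well, and C8-C5 rises to a double bond. C6 carries the methyl group, C2 carries the chlorobenzyl group, and C3 is the methylene end of the chain. The product ring holds C6, C8, C5, C3, O9 and C2, six atoms in all. The step drawn here, read from left to right, is a hetero-Diels-Alder reaction of a diene with a heterodienophile.

At which level was the saddle point of this change found, and what is its shape? The saddle point and the minima on both sides were optimised at B3LYP-D3(BJ)/def2-SVP in the gas phase. At the saddle point the reacting atoms form a ring of six atoms, and its shape is exo. Every other level named further on is a single point on those geometries.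

How high is the barrier at the level of the geometries, and what is the reaction energy there? The setting, unless another is named: electronic energy, B3LYP-D3(BJ)/def2-SVP, the gas phase, with a barrier measured from the separated molecules. The calculation finds a barrier that comes to 19.6 kcal/mol in electronic energy above the separated molecules at B3LYP-D3(BJ)/def2-SVP in the gas phase. The step as a whole comes with a -26.4 kcal/mol reaction energy in electronic energy between the separate, relaxed molecules of the two sides at B3LYP-D3(BJ)/def2-SVP in the gas phase.

What becomes of these two numbers at B3LYP/6-31G(d)? Single points there give a barrier that comes to 29.8 kcal/mol in electronic energy above the separated molecules at B3LYP/6-31G(d)//B3LYP-D3(BJ)/def2-SVP in the gas phase. For the step as a whole they give a -17.6 kcal/mol reaction energy in electronic energy between the separate, relaxed molecules of the two sides at B3LYP/6-31G(d)//B3LYP-D3(BJ)/def2-SVP in the gas phase. How large is the shift against the level of the geometries? From B3LYP-D3(BJ)/def2-SVP to B3LYP/6-31G(d)//B3LYP-D3(BJ)/def2-SVP the barrier, counted from the separated molecules, rises by 10.2 kcal/mol; both barriers are in electronic energy in the gas phase.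

Next in line is M06-2X/6-311+G(d,p). Which barrier and which reaction energy belong to it? The computed climb comes out as a barrier that comes to 24.0 kcal/mol in electronic energy above the separated molecules at M06-2X/6-311+G(d,p)//B3LYP-D3(BJ)/def2-SVP in the gas phase. The two sides of the step are linked by a -28.9 kcal/mol reaction energy in electronic energy between the separate, relaxed molecules of the two sides at M06-2X/6-311+G(d,p)//B3LYP-D3(BJ)/def2-SVP in the gas phase. And the shift? From B3LYP-D3(BJ)/def2-SVP to M06-2X/6-311+G(d,p)//B3LYP-D3(BJ)/def2-SVP the barrier, counted from the separated molecules, rises by 4.4 kcal/mol; both barriers are in electronic energy in the gas phase.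

What does the last level give for the same step? Its barrier is a barrier that comes to 25.7 kcal/mol in electronic energy above the separated molecules at M06-2X/def2-TZVP//B3LYP-D3(BJ)/def2-SVP in the gas phase. Its single points put the step as a whole at a -27.4 kcal/mol reaction energy in electronic energy between the separate, relaxed molecules of the two sides at M06-2X/def2-TZVP//B3LYP-D3(BJ)/def2-SVP in the gas phase. What remains open is the shift for this level. From B3LYP-D3(BJ)/def2-SVP to M06-2X/def2-TZVP//B3LYP-D3(BJ)/def2-SVP the barrier, counted from the separated molecules, rises by 6.1 kcal/mol; both barriers are in electronic energy in the gas phase.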